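`CCC[C:5]1=[C:6](F)[C:2](=[O:9])[C:3](=[O:10])[O:7]1>>CCC[C:5]([C:6](F)=[C:2]=[O:9])=[O:7].[C-:3]#[O+:10]`

`Fc1ccc([C:5]2=[C:6](F)[C:2](=[O:9])[C:3](=[O:10])[O:7]2)cc1>>[O+:10]#[C-:3].Fc1ccc([C:5](=[O:7])[C:6](F)=[C:2]=[O:9])cc1`

The two reactions shown share their class: either one, taken from left to right as drawn, is a loss of carbon monoxide from a furan-2,3-dione to an alpha-oxoketene.

Same in both: the left-hand side is one molecule, a ring of five atoms, O7, C3, C2, C6 and C5, with a fluorine on C6, O9 as carbonyl oxygen on C2 and O10 as carbonyl oxygen on C3. The right-hand side is two molecules. One is carbon monoxide, made of C3 and O10, with a formal charge on each. The other is an open chain running O7, C5, C6, C2, O9, with C2 as the middle carbon of the ketene unit.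

Two bonds break: O7-C3 and C3-C2. Note for later: no new pair of atoms gets joined on the right, and every other change sits in a bond between atoms already bonded on the left. O7-C5 rises to a double bond. C2-C6 rises to a double bond. C6-C5 drops to a single bond. C3-O10 rises to a triple bond.

The one group that differs is the one on C5: a straight three-carbon chain in the propyl member, a benzene ring with its own fluorine para to C5 in the 4-fluorophenyl member. On both sides of each reaction it sits directly on C5, an atom whose bonds change. On the left, C5 is a ring carbon next to O7, one end of O7-C3, and next to C6, which is bonded to C2, one end of C3-C2. On the right, C5 is the ketone carbon of the open chain.

A reaction energy is, for both members, the difference between the separate, relaxed molecules of the two sides, left-hand side subtracted from right-hand side; which member has the lower, that is the more negative, reaction energy is said only for differences above 1.0 kcal/mol; the four numbers rest on the structures optimised in the gas phase; what is compared throughout is the electronic reaction energy at B3LYP-D3(BJ)/def2-SVP.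

For the reaction energy in the gas phase the calculation returns 28.4 kcal/mol for the propyl member and 31.2 kcal/mol for the 4-fluorophenyl member: the propyl member is lower in reaction energy by 2.8 kcal/mol.

The propyl member has a reaction energy of 29.7 kcal/mol in a conductor-like polarizable continuum model of toluene, the 4-fluorophenyl member one of 32.5 kcal/mol; the difference comes to 2.8 kcal/mol, and the lower value belongs to the propyl member.

The 4-fluorophenyl member's reaction energy less the propyl member's equals the energy of an exchange on paper, in which the 4-fluorophenyl member's reaction runs forwards and the propyl member's backwards.

From the gas phase to the conductor-like model of toluene, +1.3 kcal/mol is the shift of the propyl member's reaction energy and +1.3 kcal/mol that of the 4-fluorophenyl member's: the difference stays at +2.8 kcal/mol, the same to the tenth.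

From 281 reactions of this class 387 pairs were formed and counted: one reaction energy shifts by 1.0 kcal/mol and a pair's difference by 0.2 kcal/mol (median sizes); in eight pairs out of ten the difference changes by 0.5 kcal/mol at most; ranking is possible in the gas phase for 227 pairs: in the conductor-like model of toluene the ranking comes out the same in 221, opposite in none, too close to call in 6; the pairs counted for the class include this pair.

In the case of one more pair from this class, estimate the difference in the conductor-like model of toluene by the one in the gas phase; eight times out of ten the two lie within 0.5 kcal/mol; in 221 of the 227 ranked pairs the lower member stays the same; for a single reaction energy the median shift is 1.0 kcal/mol: at least twice a difference's 0.2 kcal/mol; whether the continuum model is right in itself, these counts do not say.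

The rule holds exactly here: the difference is the same to the tenth at both settings; the ranking is the same both times: the propyl member lies lower in the gas phase and in the conductor-like model of toluene.

How often such an estimate holds was counted on some computed cases of the class; for further cases it may hold less often.

The gas-phase reaction energies are better taken from ωB97M-V/def2-TZVP, which on the same geometries gives +21.7 kcal/mol for the propyl member and +23.2 kcal/mol for the 4-fluorophenyl member.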